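Question: for this step, how high is the barrier at each of three levels of theory, and how far does each value lie from the value at the level of the geometry?

Answer: The diene `O=C[C:3]([CH:8]=[CH2:9])=[CH2:4]` carries a formyl group on its inner carbon C3. C3 is bonded to the methylene end C4 and to C8, and C8 is bonded to the methylene end C9. The formyl group therefore stands next to C4, one of the two diene carbons that react. In the thiocarbonyl compound `C1CC1[CH:6]=[S:1]`, a cyclopropyl group sits on C6, the carbon of the carbon-sulfur double bond, and S1 carries no group.

The step as drawn is `O=C[C:3]([CH:8]=[CH2:9])=[CH2:4].C1CC1[CH:6]=[S:1]>>O=C[C:3]1=[CH:8][CH2:9][S:1][C@@H:6](C2CC2)[CH2:4]1`. As drawn, from left to right, this step is a hetero-Diels-Alder reaction of a diene with a thiocarbonyl compound.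

The structures show which bonds must change. C4-C6 forms and C9-S1 forms. C3-C8 rises to a double bond. C4-C3, C8-C9 and C6-S1 each drop to a single bond. The product holds a six-membered ring of C3, C8, C9, S1, C6 and C4, with the formyl group on C3 and the cyclopropyl group on C6.

The saddle point and the minima on both sides were optimised at B3LYP-D3(BJ)/def2-SVP, and the other two levels are single points on those geometries. At the saddle point, an exo transition state, the reacting atoms form a ring of six atoms. How high is the barrier at each level? How far does each single point lie from the value at the level of the geometry?

Unless something else is named, an energy here is an electronic energy at B3LYP-D3(BJ)/def2-SVP in the gas phase and a barrier is counted from the separated molecules. The calculation arrives at a 4.7 kcal/mol barrier at B3LYP-D3(BJ)/def2-SVP in the gas phase, in electronic energy, above the separated molecules. The first single point yields a 5.3 kcal/mol barrier at PBE0-D3(BJ)/def2-TZVP//B3LYP-D3(BJ)/def2-SVP in the gas phase, in electronic energy, above the separated molecules. The second single point yields an 11.8 kcal/mol barrier at ωB97X-D/def2-TZVP//B3LYP-D3(BJ)/def2-SVP in the gas phase, in electronic energy, above the separated molecules.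

What does the whole step release at these levels? The optimised structures give a -42.6 kcal/mol reaction energy at B3LYP-D3(BJ)/def2-SVP in the gas phase, in electronic energy, between the separate, relaxed molecules of the two sides. Next comes a -48.3 kcal/mol reaction energy at PBE0-D3(BJ)/def2-TZVP//B3LYP-D3(BJ)/def2-SVP in the gas phase, in electronic energy, between the separate, relaxed molecules of the two sides. The third value is a -44.0 kcal/mol reaction energy at ωB97X-D/def2-TZVP//B3LYP-D3(BJ)/def2-SVP in the gas phase, in electronic energy, between the separate, relaxed molecules of the two sides.

Now the shifts of the barrier, level by level. In electronic energy in the gas phase, the change from B3LYP-D3(BJ)/def2-SVP to PBE0-D3(BJ)/def2-TZVP//B3LYP-D3(BJ)/def2-SVP moves the barrier, counted from the separated molecules, by 0.6 kcal/mol: the two values count as about the same. In electronic energy in the gas phase, the change from B3LYP-D3(BJ)/def2-SVP to ωB97X-D/def2-TZVP//B3LYP-D3(BJ)/def2-SVP raises the barrier, counted from the separated molecules, by 7.1 kcal/mol.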